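`O=[N+]([O-])c1cccc([C:5](=[O:3])[SiH3:9])c1>>O=[N+]([O-])c1cccc([C:5][O:3][SiH3:9])c1`

`Clc1ccc([C:5](=[O:3])[SiH3:9])cc1>>Clc1ccc([C:5][O:3][SiH3:9])cc1`

Read from left to right, both reactions drawn here are of one class: each is a 1,2-shift of silicon from carbon to oxygen in an acylsilane.

The 3-nitrophenyl member and the 4-chlorophenyl member share one reacting core: a carbonyl carbon, C5, doubly bonded to the oxygen O3 and singly bonded to the silicon Si9 of a silyl group with three hydrogens. C5 also bears a benzene ring. In both members, the new bond Si9-O3 forms, Si9-C5 breaks, and C5-O3 drops to a single bond in the same step. The silyl group keeps its three hydrogens, and the bond from C5 to the ring stays in place. The one group that is changed is the aryl group on C5, which sits directly on an atom that loses a bond: a 3-nitrophenyl group in the 3-nitrophenyl member, a 4-chlorophenyl group in the 4-chlorophenyl member. Within that aryl group, the nitro group stands meta and the chlorine atom para to the ring carbon bonded to C5. Neither of the two is bonded to a reacting atom. Each product is a carbene: C5 has two bonds, one to the ring and one to O3, and O3 carries the silyl group.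

The level and the medium stay the same throughout: B3LYP-D3(BJ)/def2-SVP, in the gas phase; two barriers that lie 1.0 kcal/mol or less apart count as too close to call; both members' barriers are counted from the reactant at its lowest located minimum; no structure is optimised anew for the other kind of energy: geometries and harmonic frequencies are those of B3LYP-D3(BJ)/def2-SVP; zero-point-corrected means that the zero-point energy of the harmonic vibrations is added to the electronic energy.

In electronic energy one finds a barrier of 36.3 kcal/mol for the 3-nitrophenyl member and of 34.9 kcal/mol for the 4-chlorophenyl member: the two lie 1.4 kcal/mol apart, and the 4-chlorophenyl member has the lower barrier.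

In the zero-point-corrected energy the barrier is 35.8 kcal/mol for the 3-nitrophenyl member and 34.6 kcal/mol for the 4-chlorophenyl member: the 4-chlorophenyl member has the lower one, by 1.2 kcal/mol.

Going from electronic energy to the zero-point-corrected energy, the barrier of the 3-nitrophenyl member moves by -0.5 kcal/mol, that of the 4-chlorophenyl member by -0.3 kcal/mol; the gap between the two, counted as the 4-chlorophenyl member's barrier less the 3-nitrophenyl member's, changes from -1.4 kcal/mol to -1.2 kcal/mol, by 0.2 kcal/mol.

For the 98 pairs counted in this class, which 80 reactions make up, a gap moves by 0.1 kcal/mol in the median where a barrier moves by 1.0 kcal/mol (sizes alone), and by 0.2 kcal/mol or less in eight pairs of ten; where the gap is called in electronic energy, in 60 pairs, the order holds in the zero-point-corrected energy in 59, turns in none and is too close to call in 1; this pair is among those counted.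

Where a further pair of the class comes in, what the gap is in electronic energy serves as the estimate in the zero-point-corrected energy, and 0.2 kcal/mol is what eight of ten keep within; a single barrier is another matter: its median move, 1.0 kcal/mol, is at least twice the gap's, 0.1 kcal/mol; what is counted is how the change of the kind of energy carries through a pair, not the error of the harmonic treatment.

Here the gap moves by 0.2 kcal/mol and so lies within the 0.2 kcal/mol that eight of ten keep; the pair's order holds: the 4-chlorophenyl member has the lower barrier in electronic energy and in the zero-point-corrected energy.

How often such an estimate holds was counted on some computed cases of the class; for further cases it may hold less often.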